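`CC(C)[C:5]([CH-:9][N+:6](C)=[CH2:4])=[C:8](C)[CH3:2]>>CC(C)/[C:5](=[CH:9]/[N:6](C)[CH3:4])[C:8](C)=[CH2:2]`

`CC(=O)[C:5]([CH-:9][N+:6](C)=[CH2:4])=[C:8](C)[CH3:2]>>CC(=O)/[C:5](=[CH:9]/[N:6](C)[CH3:4])[C:8](C)=[CH2:2]`

Read from left to right, both reactions drawn here are of one class: each is a [1,6] shift of hydrogen from a methyl group, cis to the dipole on the far carbon of the vinyl group, to the methylene end of a vinyl azomethine ylide, giving an N-methyl-1-aminodiene.

Both members share one reacting skeleton, a chain that runs through C4, N6, C9, C5, C8 and C2. C4 is a methylene carbon double-bonded to N6, which carries a formal positive charge and a methyl group. C9 bears one hydrogen and a formal negative charge and is bonded to N6 and C5. C5 is double-bonded to C8, and C8 carries two methyl groups, one of which is C2. H2, a hydrogen of that methyl group, passes from one end of the chain to the other: H2-C4 forms and H2-C2 breaks. Along the chain, C2-C8 rises to a double bond, C8-C5 drops to a single bond, C5-C9 rises to a double bond and N6-C4 drops to a single bond. The one changed group stands on C5: an isopropyl group in the isopropyl member, an acetyl group in the acetyl member. C5 is two bonds from C2 and three from C4, and it is an atom of two bonds that change between single and double. Each product is a neutral diene with double bonds at C2-C8 and C5-C9, and its N6 bears two methyl groups, one of them C4.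

No structure is optimised anew in the solvent model: the geometries are the gas-phase ones; two barriers that lie 1.0 kcal/mol or less apart count as too close to call; every barrier below is an electronic energy at B3LYP-D3(BJ)/def2-SVP; the zero of both barriers is the reactant at its lowest located minimum. The isopropyl member comes to a barrier of 4.0 kcal/mol in the gas phase, the acetyl member to one of 2.8 kcal/mol, a gap of 1.2 kcal/mol with the acetyl member as the lower. In a conductor-like polarizable continuum model of toluene the barrier is 4.2 kcal/mol for the isopropyl member and 2.8 kcal/mol for the acetyl member: the acetyl member has the lower barrier, by 1.4 kcal/mol. Going from the gas phase to the conductor-like model of toluene, the barrier of the isopropyl member moves by +0.2 kcal/mol, that of the acetyl member by 0.0 kcal/mol; with its sign, as the acetyl member's barrier less the isopropyl member's, the gap reads -1.2 kcal/mol and then -1.4 kcal/mol: a move of 0.2 kcal/mol. With 58 pairs of 63 reactions of this class counted, a barrier's move has a median size of 0.2 kcal/mol, a gap's move one of 0.2 kcal/mol, and eight of ten gaps move by no more than 0.3 kcal/mol; of the 32 pairs with a called gap in the gas phase the order is the same in the conductor-like model of toluene for 32, the other way round for none and too close to call for none; the class's count takes in this pair too. Where a further pair of the class comes in, what the gap is in the gas phase serves as the estimate in the conductor-like model of toluene, and eight of ten stay within 0.3 kcal/mol of that; a barrier by itself moves by 0.2 kcal/mol in the median, no further than a gap (0.2 kcal/mol); how true the continuum model is lies outside these numbers. For this pair the gap's move is 0.2 kcal/mol: within the 0.3 kcal/mol that covers eight cases of ten; the pair's order holds: the acetyl member has the lower barrier in the gas phase and in the conductor-like model of toluene.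

How often such an estimate holds was counted on some computed cases of the class; for further cases it may hold less often.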